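What barrier and what transition state belong to the step `C[C:3](=[C:1]=[CH:7]O)[C:2](C)(C)[CH3:6]>>C[C:2](C)=[CH2:6].C[C:3]#[C:1][CH2:7]O`?

The forecaster thought of a concerted retro-ene fragmentation from the moment it saw these structures. As drawn, H6 stands on the methyl carbon C6 and C6 on C2. C2 is joined by a single bond to C3, which carries a methyl group. C3 is doubly bonded to C1, and C1 is doubly bonded to C7, which bears the hydroxyl group. The bond C7-H6 forms, while C6-H6 and C2-C3 break. C2-C6 rises to a double bond, C3-C1 rises to a triple bond and C7-C1 drops to a single bond. The products are the alkene `C=C(C)C` and the alkyne `CC#CCO`.

The forecaster pictured H6 crossing from C6 to C7 within a ring of six atoms. The forecaster reasoned that a strong carbon-carbon sigma bond and a methyl carbon-hydrogen bond would both be breaking while the new pi bonds were only partly formed at the saddle point. It thought that the disubstituted alkene on the C2 side should lower the barrier. The hydroxyl group on C7 was thought to help slightly by donating electron density to the carbon that takes up the hydrogen, a premise that is probably mistaken, since the group's pi donation enriches C1 rather than C7. The forecaster argued that the change from allene to alkyne would recover less pi energy than a change from diene to alkene, and that the hydrogen would come from an unactivated methyl group. The forecaster concluded with a single estimate of the barrier from that balance. For the geometry it expected a strongly stretched C2-C3 bond, with H6 roughly midway between C6 and C7. It reasoned that the breaking bond would run ahead of the pi bonds still forming, and that the transition state would be central overall.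

For the energies, barriers are counted from the minimum at the reactant end of the path; unless something else is named they are given in electronic energy, in the gas phase, at M06-2X/def2-TZVP//B3LYP-D3(BJ)/def2-SVP. Keeping the structures of the saddle point and of the minima on both sides as B3LYP-D3(BJ)/def2-SVP gave them, the barrier in electronic energy above the minimum at the reactant end of the path in the gas phase is 58.9 kcal/mol at B3LYP-D3(BJ)/def2-SVP, 65.1 kcal/mol at ωB97M-V/def2-TZVP and 63.3 kcal/mol at M06-2X/def2-TZVP. The blind forecast of 46.0 kcal/mol for the barrier in electronic energy above the minimum at the reactant end of the path at M06-2X/def2-TZVP//B3LYP-D3(BJ)/def2-SVP in the gas phase was 17.3 kcal/mol too low. The step as a whole carries a reaction energy in electronic energy between the minima at the two ends of the path at M06-2X/def2-TZVP//B3LYP-D3(BJ)/def2-SVP in the gas phase that comes to 19.8 kcal/mol.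

The optimised saddle point has a single imaginary frequency of 1261i cm-1. The migrating hydrogen comes next. On the donor side the path starts from a C6-H6 distance of 1.10 Å at the reactant end of the path and arrives at a C6-H6 distance of 1.41 Å at the transition state. On the receiving side the saddle point has a C7-H6 distance of 1.34 Å. The forecast of 1.45 Å for C7-H6 was 0.11 Å too long. The path ends with a C7-H6 distance of 1.11 Å at the product end of the path.

The carbon skeleton is the other question. Here the path starts from a C2-C3 distance of 1.54 Å at the reactant end of the path and arrives at a C2-C3 distance of 2.31 Å at the transition state. The forecast of 2.15 Å for C2-C3 was 0.16 Å too short.

That leaves the look of the transition state. For this, charges are IAO charges and bond orders are Wiberg bond orders in the IAO basis, at B3LYP-D3(BJ)/def2-SVP. The three forming and breaking bonds stand at a C7-H6 bond order of 0.47 at the transition state, a C6-H6 bond order of 0.43 and a C2-C3 bond order of 0.31. The bonds that change only in order stand at a C2-C6 bond order of 1.43, a C3-C1 bond order of 2.41 and a C7-C1 bond order of 1.29. C7-H6 stands at 50% of its change in bond order; C6-H6 stands at 55% of its change in bond order; C2-C3 stands at 67% of its change in bond order. The three forming and breaking bonds have made 57% of their change in bond order on average, and the calculation assigns a synchronicity of 0.92 at the transition state. Along the path the bonds change in one stage. The blind forecast that the transition state would be central holds: the transition state is central.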